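On seeing `CCC(=O)[N-:6][N+:5](C)=[CH2:4].C[C:7]#[C:3]C=O>>CCC(=O)[N:6]1[N:5](C)[CH2:4][C:3](C=O)=[C:7]1C`, the forecaster thought of a dipole with C4 and N6 as its two ends and the positive N5 in the middle. As drawn, from left to right, this step is a 1,3-dipolar cycloaddition of an azomethine imine to an alkyne. Partner A is `[CH2:4]=[N+:5](C)[N-:6]C(=O)CC`, which bears C4, N5 and N6, and partner B is `C[C:7]#[C:3]C=O`, which bears C3 and C7.

Partner A carries a propanoyl group on N6 and a methyl group on N5, and C4 is its methylene end. N5 bears the positive formal charge and N6 the negative one. Partner B has a triple bond between C3 and C7, with an aldehyde group on C3 and a methyl group on C7. C4-C3 and N6-C7 are the new bonds. C4-N5 drops to a single bond and C3-C7 drops to a double bond. The drawn product has a five-membered ring. That ring runs from N6 through N5, C4, C3 and C7 and back to N6, and each group stays on the atom that bore it.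

The forecaster reasoned that the acyl group on N6 would pull charge away from that nitrogen and mistakenly thought this would leave the nucleophilic character on C4, though the nucleophilic end of an azomethine imine is the terminal nitrogen, N6. The aldehyde on C3 was thought to make that region of the alkyne poor in electrons, which is probably mistaken, since such a group makes the far carbon, C7, the electron-poor end. The forecaster expected C4-C3 to lead, with what was mistaken for the most nucleophilic end of the dipole going for the alkyne. The lone pair on N6 should be partly delocalized into the carbonyl and should engage later. The methyl group on C7 was thought to delay the N6-C7 closure further. The forecaster concluded that the transition state would show a shorter forming distance for C4-C3 and a longer one for N6-C7. The forecaster reasoned that swapping two pi bonds for two sigma bonds in a stable ring would release a great deal of energy. The forecaster argued that a good match of frontier orbitals between dipole and alkyne would keep the barrier down. The forecaster expected a central transition state from that release of energy and from partial bond formation at both ends.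

Now the calculation, starting with the shape of the path. The path runs in one stage. The transition state carries a single imaginary frequency of 304i cm-1. Of the stretching of the two forming bonds in the imaginary mode, C4-C3 makes up 80%. On the nitrogen side, of the stretching of the two forming bonds in the imaginary mode, N6-C7 makes up 20%.

How far apart are the atoms that must bond at that point? The optimised structure has C4-C3 measuring 2.15 Å at the transition state. The forecast of 2.20 Å for C4-C3 is 0.05 Å longer than the calculated value and counts as a hit. At the nitrogen end the structure shows N6-C7 measuring 2.44 Å. The forecast of 2.35 Å for N6-C7 is 0.09 Å shorter than the calculated value and counts as a hit. For scale, the finished ring has C4-C3 measuring 1.51 Å at the product end of the path and N6-C7 measuring 1.40 Å.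

Bond orders give another view, and the bond orders are of Wiberg's kind, in the IAO basis and the charges are IAO charges, at B3LYP-D3(BJ)/def2-SVP. The new contacts carry a C4-C3 bond order of 0.32 at the transition state and an N6-C7 bond order of 0.21. The old multiple bonds stand at a C4-N5 bond order of 1.43 and a C3-C7 bond order of 2.37. C4-C3 has covered 32% of the way to its product bond order, and N6-C7 has covered 19% of the way to its product bond order. On average the two forming bonds stand at 25% of their change in bond order. The calculation also reports a synchronicity of 0.73 at the transition state. The blind forecast that the transition state would be central does not hold: the transition state is early.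

The frontier orbitals come next. Partner A has the HOMO of partner A at -6.0 eV at B3LYP-D3(BJ)/def2-SVP and the LUMO of partner A at -1.7 eV at B3LYP-D3(BJ)/def2-SVP. Partner B has the HOMO of partner B at -7.4 eV at B3LYP-D3(BJ)/def2-SVP and the LUMO of partner B at -1.8 eV at B3LYP-D3(BJ)/def2-SVP. Between the two, the gap from the HOMO of partner A to the LUMO of partner B at B3LYP-D3(BJ)/def2-SVP, 4.2 eV, is smaller than the gap from the HOMO of partner B to the LUMO of partner A at B3LYP-D3(BJ)/def2-SVP, 5.7 eV.

Energy is the last matter to settle. Energies are given in electronic energy at B3LYP-D3(BJ)/def2-TZVP//B3LYP-D3(BJ)/def2-SVP in the gas phase and a barrier is counted from the separated molecules, unless something else is named. Across the whole step the calculation has a -60.6 kcal/mol reaction energy between the separate, relaxed molecules of the two sides, in electronic energy at B3LYP-D3(BJ)/def2-TZVP//B3LYP-D3(BJ)/def2-SVP in the gas phase. Turning to what the transition state costs each molecule, the electronic distortion energy of partner B at B3LYP-D3(BJ)/def2-SVP in the gas phase, 10.5 kcal/mol, is smaller than that of partner A, 12.0 kcal/mol. For the climb as a whole, the 12.0 kcal/mol of electronic energy to distort partner A, the 10.5 kcal/mol of electronic energy to distort partner B and the electronic interaction energy of -18.7 kcal/mol between them add up to the barrier of 3.8 kcal/mol in electronic energy above the separated molecules at B3LYP-D3(BJ)/def2-SVP in the gas phase. The step stands at an 8.0 kcal/mol barrier above the separated molecules, in electronic energy at B3LYP-D3(BJ)/def2-TZVP//B3LYP-D3(BJ)/def2-SVP in the gas phase. The blind forecast of 14.0 kcal/mol for the barrier in electronic energy above the separated molecules at B3LYP-D3(BJ)/def2-TZVP//B3LYP-D3(BJ)/def2-SVP in the gas phase lies 6.0 kcal/mol over the calculated value.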